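A: Start from the drawn reactant, `[H]/N=[CH:6]\[C:2](=C)[CH:9](N)[OH:3]`. C2 is the hub: it carries a terminal methylene group by a double bond, the imine carbon C6, and C9. C9 in turn bears an amino group and the hydroxyl oxygen O3.

B: And C6 is the carbon of an imine whose nitrogen bears one hydrogen. What does it end up as?

A: The products are `C=[C:2]=[CH:9]N` and `[H]/N=[CH:6]\[OH:3]`. The hydroxyl group now sits on C6, and the imine fragment has left C2. The other fragment is an allene with the amino group still on C9.

B: So let me name the changes. C6-O3 forms. C2-C6 breaks. C9-O3 breaks. And C9-C2 rises to a double bond.

A: Yes. The four reacting atoms, C6, C2, C9 and O3, make a ring of four atoms at the transition state. O3 goes from one carbon to the other across that ring while the hydrogen on O3 stays where it is.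

B: Then my questions. Where do the atoms stand at the start of the stretch in which the bonds change? Where on that stretch does the transition state lie? Do the three bonds change as one event, or in sequence? How high is the barrier?

A: Two conventions before any figure. For the energies, what follows is electronic energy at B3LYP-D3(BJ)/def2-SVP in the gas phase wherever nothing else is named, with each barrier counted from the minimum at the reactant end of the path. For the bonds, by bond order is meant the Wiberg bond order in the IAO basis, by charge the IAO charge.

B: Fine. Look at the ring at the reactant end: how long is the distance from O3 to C6, and what holds O3 to C9?

A: The calculation gives that at 2% of the stretch of the path in which the bonds change the electronic energy at B3LYP-D3(BJ)/def2-SVP in the gas phase is 15.0 kcal/mol above the minimum at the reactant end of the path, with C6-O3 at 2.26 Å (bond order 0.06), C2-C6 at 1.49 Å (1.00), C9-O3 at 1.53 Å (0.85).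

B: Now the saddle point. Where is it?

A: According to the calculation, the transition state lies at 44% of the stretch of the path in which the bonds change. And judged by how far the bond changes have come, the transition state is central.

B: How high?

A: The calculation gives a barrier of 61.3 kcal/mol in electronic energy above the minimum at the reactant end of the path at B3LYP-D3(BJ)/def2-SVP in the gas phase. On the same geometries it gives a barrier of 65.1 kcal/mol in electronic energy above the minimum at the reactant end of the path at ωB97M-V/def2-TZVP//B3LYP-D3(BJ)/def2-SVP in the gas phase.

B: The sequence, then. The carbon-carbon bond is the one that has to let the imine fragment go. How does it stand relative to the two bonds to oxygen?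

A: For the bond that is being made, along the path C2-C6 lags behind C6-O3. For the other bond to oxygen, along the path C9-O3 changes before C2-C6.

B: Is there a minimum somewhere in between?

A: In the calculation, the path runs in two stages through a single transition state, with no minimum between them.

B: Then the product end. I want to see what remains between C2 and C6, and what O3 is attached to.

A: The calculation gives that at 100% of the stretch of the path in which the bonds change the electronic energy at B3LYP-D3(BJ)/def2-SVP in the gas phase is 34.7 kcal/mol above the minimum at the reactant end of the path, with C6-O3 at 1.38 Å (bond order 1.00), C2-C6 at 2.45 Å (0.07), C9-O3 at 2.70 Å (0.01).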